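A: Start with the drawing, `C#[C:7][C:4](=O)N[N:9]=[C:1](C)C`. C4 is a carbonyl carbon. It carries the ethynyl group through C7 on one side and an N-H nitrogen on the other. That nitrogen is bonded to N9, and N9 is doubly bonded to C1, which bears two methyl groups.

B: And the product?

A: `C#[C:7][C:1](C)(C)[N:9]1N[C:4]1=O`. C7 now sits on C1, next to the two methyl groups. N9 is bonded to C4, so a three-membered ring of C4, N9 and the N-H nitrogen has closed, with the carbonyl oxygen still on C4.

B: So the bookkeeping is this: C1-C7 forms, C4-N9 forms, C4-C7 breaks. C1-N9 drops to a single bond. The reacting atoms C1, N9, C4 and C7 make a ring of four atoms at the transition state.

A: A forecaster who saw only the structures pictured the lone pair on N9 attacking C4. It reasoned that C4 would become tetrahedral and that the bond to the ethynyl group would stretch as a result. Capture of the ethynyl carbon at C1 was expected only afterwards, when that fragment would be close to free.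

B: Hence its view of the shape of the path?

A: Yes. The forecaster expected a phase of ring closure and cleavage, and it expected a second phase of bond formation at C1, both through a single transition state. The forecaster argued that the small ring of the product and the lost conjugation of the alkyne with the carbonyl group should make the step costly. It also expected the transition state to look like the product, with the ring closure largely done.

B: Then let us walk the path. Conventions before anything else.

A: Two of them: energies are given in electronic energy at B3LYP-D3(BJ)/def2-SVP in the gas phase, unless something else is named, and a barrier is counted from the minimum at the reactant end of the path. Also, bond orders are Wiberg bond orders in the IAO basis.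

B: Take a point on the way up and look at the three changing bonds around C4 and C7.

A: In the calculation, at 23% of the stretch of the path in which the bonds change the electronic energy at B3LYP-D3(BJ)/def2-SVP in the gas phase is 64.5 kcal/mol above the minimum at the reactant end of the path, with C1-C7 at 2.17 Å (bond order 0.12), C4-N9 at 1.78 Å (0.29), C4-C7 at 1.49 Å (0.94).

B: Next, the top of the path. The same three bonds are what to watch there.

A: There at 55% of that stretch the energy is 86.8 kcal/mol, with C1-C7 at 1.80 Å (bond order 0.54), C4-N9 at 1.55 Å (0.69), C4-C7 at 1.67 Å (0.65).

B: That point is the saddle point, then. What about its position?

A: On the position, the blind forecast that the transition state would be late does not hold: judged by how far the bond changes have come, the transition state is central.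

B: And the height of the barrier?

A: The path's own level yields a barrier in electronic energy above the minimum at the reactant end of the path at B3LYP-D3(BJ)/def2-SVP in the gas phase that comes to 86.8 kcal/mol. A single-point energy on the same geometries gives a barrier in electronic energy above the minimum at the reactant end of the path at ωB97M-V/def2-TZVP//B3LYP-D3(BJ)/def2-SVP in the gas phase that comes to 84.5 kcal/mol.

B: Set against the figure put forward beforehand?

A: The blind forecast of 52.0 kcal/mol for the barrier in electronic energy above the minimum at the reactant end of the path at B3LYP-D3(BJ)/def2-SVP in the gas phase came out 34.8 kcal/mol too low.

B: Now the sequence. Which pair of bonds does the calculation put in order?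

A: The ring closure and the cleavage: along the path C4-N9 changes before C4-C7.

B: What of the cleavage against the new bond at C1?

A: For that pair, the blind forecast that C4-C7 would change before C1-C7 along the path has the numbers leaning against it: at the saddle point they put C1-C7 ahead, though not by enough on every measure for a firm call.

B: Which leaves the number of stages.

A: As to the shape of the path, the forecast that the path would run in two stages does not hold: the path runs in one stage.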